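A: The forecaster could see the structures and which bonds change, but every number of the calculation stayed hidden from it. The reaction as drawn is `c1ccccc1-c1oc(COc2cnn(CC)c(=O)[c:5]2[Cl:4])nn1.c1c[n-:8]nc1>>c1n[n:8](cc1)-[c:5]1c(cnn(CC)c1=O)OCc1oc(nn1)-c1ccccc1.[Cl-:4]`.

B: What kind of step is that?

A: What happens here is an attack by an anion on a halogen-bearing aromatic carbon.

B: Which atoms take part?

A: C5 carries Cl4 and sits beside the ring carbonyl carbon. N8 is the anionic nitrogen of the pyrazolide. C5-N8 forms and C5-Cl4 breaks.

B: How did the forecaster reason toward a barrier?

A: The forecaster reasoned that the ring carbonyl and the ring nitrogens could take up the negative charge pushed into the ring, which is partly mistaken: attack at C5 delocalises that charge onto the alkoxy-bearing carbon and the imine-type nitrogen, not into the carbonyl. It judged the pyrazolide a fairly weak nucleophile, and it expected chloride to be a good leaving group. The forecaster thought the neighbouring ether oxygen would offset that activation slightly. It expected the partners to bind through contacts with the methylene and ring hydrogens in the gas phase. It reasoned that part of that binding would be given up for the attack. It guessed one figure for the barrier from that balance.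

B: And the lengths at the top?

A: The forecaster expected C5-N8 to stand above a normal single bond there. It expected C5-Cl4 to be stretched beyond its usual length because, on its mistaken premise that charge delocalises into the ring carbonyl, chloride need not be far gone.

B: Now the calculation. What are the terms?

A: For the energies, gas-phase electronic energy is meant, counted from the partners' complex. Behind both energies and geometries stands a neural network potential, OrbMol v2.

B: How high is the step?

A: This step has a barrier of 15.8 kcal/mol. The blind forecast of 13.0 kcal/mol for the barrier lies 2.8 kcal/mol under the calculated value. The start is one located arrangement of the partners, in one conformer, which need not be the lowest.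

B: And the energy balance?

A: The step carries a reaction energy of -29.7 kcal/mol, from one end of the path to the other, the products staying together as one complex.

B: What describes the saddle point itself?

A: For the next numbers, GFN2-xTB supplied both the charges and the Wiberg bond orders. The two changing bonds show a C5-N8 bond order of 0.41 in the transition structure and a C5-Cl4 bond order of 0.95. The substrate has taken up electron density at the transition state, and the pyrazolide has given up electron density at the saddle point.

B: Now the lengths, beginning with the bond that forms.

A: Next comes C5-N8 measuring 1.42 Å in the path's last minimum, beside C5-N8 of length 1.95 Å at the saddle point. The forecast of 1.90 Å for C5-N8 is 0.05 Å shorter than the calculated value.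

B: And the bond to chlorine?

A: Here the pair is C5-Cl4 measuring 1.72 Å at the path's start and C5-Cl4 measuring 1.75 Å at the transition state. The guess of 2.15 Å for C5-Cl4 is 0.40 Å longer than the calculated value. The potential imitates ωB97M-V/def2-TZVPD. A correction fitted to DFT on related steps lowered the energy of the saddle point by three tenths of a kcal/mol.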